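`[CH:2]#[N+:3][NH-:1].C[C:4]#[C:5]C1CCCC1`

Let us start with what sits on the reacting atoms. On the alkyne a methyl group stands on C4 and a cyclopentyl group on C5. In the other molecule C2 and N1 each bear one hydrogen, N3 stands between them with a formal positive charge, and N1 carries the formal negative charge. On the board we have `[CH:2]#[N+:3][NH-:1].C[C:4]#[C:5]C1CCCC1>>C[c:4]1[nH:1][n:3][cH:2][c:5]1C1CCCC1`. The step drawn here, read from left to right, is a 1,3-dipolar cycloaddition of a nitrile imine to an alkyne. Two new bonds form, C2-C5 and N1-C4, and they close a five-membered ring of C2, N3, N1, C4 and C5.

How high is the climb? The forecaster reasoned that the alkyl groups on both alkyne carbons would raise the energy of the empty alkyne orbital, so it expected a less reactive partner than a terminal alkyne. It reasoned that the nitrile imine would be a very reactive dipole with little stabilization to give up, so the barrier should still be low. And where should the step end? The forecaster argued that two strong sigma bonds would replace two pi bonds and that a high-energy dipole would be consumed. It expected a delocalized aromatic ring to form, and it judged that the alkyl groups would trim the gain only slightly. The step should then run strongly downhill.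

To fix our ground, here the level is ωB97M-V/def2-TZVP//B3LYP-D3(BJ)/def2-SVP in the gas phase, energies are told in electronic energy and a barrier is measured from the separated molecules, save where something else is named. The calculation finds a barrier of 11.1 kcal/mol in electronic energy above the separated molecules at ωB97M-V/def2-TZVP//B3LYP-D3(BJ)/def2-SVP in the gas phase. For the climb, the blind forecast of 13.0 kcal/mol for the barrier in electronic energy above the separated molecules at ωB97M-V/def2-TZVP//B3LYP-D3(BJ)/def2-SVP in the gas phase was 1.9 kcal/mol too high, which counts as a hit.

Now we walk through the kinds of energy. Zero-point energy is the energy of vibration that every molecule keeps in its lowest vibrational state. With that term we write a barrier of 12.3 kcal/mol in electronic energy with zero-point energy above the separated molecules at ωB97M-V/def2-TZVP//B3LYP-D3(BJ)/def2-SVP in the gas phase. Enthalpy brings a barrier of 11.7 kcal/mol in enthalpy above the separated molecules at ωB97M-V/def2-TZVP//B3LYP-D3(BJ)/def2-SVP in the gas phase. Free energy then enters with a barrier of 25.6 kcal/mol in free energy (harmonic, 1 atm) above the separated molecules at ωB97M-V/def2-TZVP//B3LYP-D3(BJ)/def2-SVP in the gas phase. The treatment of the low modes brings a barrier of 25.0 kcal/mol in free energy (low modes after Grimme, 1 atm) above the separated molecules at ωB97M-V/def2-TZVP//B3LYP-D3(BJ)/def2-SVP in the gas phase. Changing the standard state, we have a barrier of 23.7 kcal/mol in free energy (harmonic, 1 M) above the separated molecules at ωB97M-V/def2-TZVP//B3LYP-D3(BJ)/def2-SVP in the gas phase, and with the low modes treated as well, a barrier of 23.1 kcal/mol in free energy (low modes after Grimme, 1 M) above the separated molecules at ωB97M-V/def2-TZVP//B3LYP-D3(BJ)/def2-SVP in the gas phase.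

Next we move our zero to the complex that the two partners form. There we read a barrier of 15.0 kcal/mol in electronic energy above the complex of the two partners at ωB97M-V/def2-TZVP//B3LYP-D3(BJ)/def2-SVP in the gas phase. The same zero, with the low modes treated, carries a barrier of 17.4 kcal/mol in free energy (low modes after Grimme, 1 atm) above the complex of the two partners at ωB97M-V/def2-TZVP//B3LYP-D3(BJ)/def2-SVP in the gas phase. The complex and the separated molecules are two zeros for one saddle point. Counted from the complex of the two partners the barrier in electronic energy at B3LYP-D3(BJ)/def2-SVP in the gas phase is 5.3 kcal/mol higher than counted from the separated molecules. The depth of the complex is no sharp number here: in a double-zeta basis close partners borrow each other's basis functions, and that lowers both the complex and the transition state by a few kcal/mol against the separated molecules.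

Now to where the step leads. The path ends with a -102.4 kcal/mol reaction energy in electronic energy between the minima at the two ends of the path at ωB97M-V/def2-TZVP//B3LYP-D3(BJ)/def2-SVP in the gas phase. Its two ends also carry a -99.5 kcal/mol reaction energy in electronic energy between the minima at the two ends of the path at B3LYP-D3(BJ)/def2-SVP in the gas phase. The separate molecules show a -107.8 kcal/mol reaction energy in electronic energy between the separate, relaxed molecules of the two sides at ωB97M-V/def2-TZVP//B3LYP-D3(BJ)/def2-SVP in the gas phase. The blind forecast of -85.0 kcal/mol for the reaction energy in electronic energy between the separate, relaxed molecules of the two sides at ωB97M-V/def2-TZVP//B3LYP-D3(BJ)/def2-SVP in the gas phase was 22.8 kcal/mol too high.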